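Student: Which bonds change in this step, and how far is its barrier corrected, with what margin for a further step of the same class?

Tutor: Start with the drawing, and read off the groups at each atom that reacts: `Fc1ccc([N:4]=[N+:7]=[N-:6])cc1.C[C:8]#[C:9]C=O>>C[c:8]1[n:6][n:7][n:4](-c2ccc(F)cc2)[c:9]1C=O`. The step drawn here, read from left to right, is a 1,3-dipolar cycloaddition of an azide to an alkyne.

The first molecule, `[N-:6]=[N+:7]=[N:4]c1ccc(F)cc1`, is a benzene ring with fluorine at one corner and the azide chain at the opposite corner. The chain runs N4, N7, N6: N4 carries the ring, N7 carries the formal positive charge, and N6, at the open end, carries the formal negative charge. The second molecule, `C[C:8]#[C:9]C=O`, is a short alkyne aldehyde with C8 and C9 joined by the triple bond. C8 carries a methyl group, and the aldehyde carbon is bonded directly to C9.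

Two bonds form: N4-C9 is a new bond and N6-C8 is a new bond, each joining an end of the azide chain to an alkyne carbon. C9-C8, drawn triple in the alkyne, and N7-N6, drawn double in the azide, both stand as bonds of the ring in the product. That product has a new five-membered ring of three nitrogen atoms and two carbon atoms, and it carries no formal charges; in it C8 bears the methyl group, C9 the aldehyde group and N4 the fluorophenyl ring.

The two barriers are taken from the separated molecules; one level serves throughout, B3LYP-D3(BJ)/def2-SVP in the gas phase, for geometries and harmonic frequencies too; in this class two molecules meet at the saddle point. The energy that vibrations keep at absolute zero, the zero-point energy, differs between starting point and saddle point: that difference is added to the electronic barrier. The electronic barrier of this step, 12.0 kcal/mol, becomes 12.9 kcal/mol with zero-point energy: the correction amounts to +0.9 kcal/mol. In the 177 steps counted for this class the median correction is +0.7 kcal/mol, four in five from +0.5 kcal/mol to +0.9 kcal/mol; this step's correction lies at the upper end of that range. The rule to carry over: electronic barrier plus 0.7 kcal/mol gives the barrier with zero-point energy, within 0.2 kcal/mol for at least four in five counted steps. Tried on this step: 12.0 kcal/mol and 0.7 kcal/mol add up to 12.7 kcal/mol; the calculation gives 12.9 kcal/mol: 0.2 kcal/mol off, inside the margin.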